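The bonds to be made in `O=[C:1]=[C:8](Cl)Cl.Cl[C:2]#[CH:7]>>O=[C:1]1[C:8](Cl)(Cl)[CH:7]=[C:2]1Cl` are C8-C7 and C1-C2. As drawn, from left to right, this step is a [2+2] cycloaddition of a ketene with an alkyne to a cyclobutenone. The ketene `O=[C:1]=[C:8](Cl)Cl` has a cumulated core in which C1 is double-bonded on one side to an oxygen atom and on the other side to C8. C1 carries nothing beyond those two neighbours. C8 carries two chlorine atoms and no hydrogen. The alkyne `[CH:7]#[C:2]Cl` is a short chain, with a triple bond between C2 and C7. C2 carries one chlorine atom, and C7 carries one hydrogen atom. Each partner therefore brings two reacting carbons with different substituents, and the drawing pairs them in one particular way: C1 is joined to C2, and C8 is joined to C7.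

Two drawn multiple bonds change in the same step. C8-C1 drops to a single bond, and C2-C7 drops to a double bond. The carbon-oxygen double bond at C1 is drawn alike on both sides. All three chlorine atoms stay on the carbons that carry them in the reactants, and the hydrogen atom stays on C7.

The product `O=[C:1]1[C:2](Cl)=[CH:7][C:8]1(Cl)Cl` contains a four-membered ring made of carbon atoms alone. Going round it, C1 is bonded to C8, C8 to C7, C7 to C2, and C2 back to C1. C1 is now a ring ketone carbon, flanked by C8 and C2. C8 is a saturated ring carbon with its two chlorine atoms, and it stands between the carbonyl carbon C1 and the alkene carbon C7. C2 and C7 form the ring's double bond. The chlorine-bearing end of that double bond, C2, is attached to the carbonyl carbon. The hydrogen-bearing end, C7, is attached to the dichlorinated carbon C8. The new bond C1-C2 thus links the former ketene central carbon to the chlorine-bearing alkyne carbon, and the new bond C8-C7 links the carbon with two chlorine atoms to the carbon with the hydrogen atom.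

How far a bond has come means the share that it has made of its change in Wiberg bond order between the path's two ends; energies are electronic, at B3LYP-D3(BJ)/def2-SVP, in the gas phase, counted from the complex of the two partners. 21.2 kcal/mol up to the saddle point, -57.6 kcal/mol from end to end of the path. At the saddle point C8-C7 measures 2.84 Å (bond order 0.12) and C1-C2 measures 1.83 Å (bond order 0.45). There the two forming bonds have come 29% of their way on the mean; in its class, 54 steps computed alike, the median is 36% and eight of ten lie between 22% and 46%: this step lies inside that span. Halved at the median of their reaction energies, -40.7 kcal/mol, these steps show a median of 29% at the saddle points of the more downhill half and of 44% in the other half: in this class the bonds have come less far at the saddle points of the more downhill steps; this step is of the more downhill half. Its class beside two others computed alike, in the order of their median reaction energies; each gives that median and the median of how far the bonds have come at the saddle points: this step's class, 54 steps: -40.7 kcal/mol, 36%; a retro-Diels-Alder loss of carbon dioxide from the bicyclic adduct of a 2-pyrone and an alkene, 246 steps: -9.5 kcal/mol, 54%; a sulfoxide syn elimination, 70 steps: +1.4 kcal/mol, 50%. In 0 of every 100 steps of this step's class the bond that stands in C8-C7's place is further along at the saddle point than the one in C1-C2's, in 98 the other way round; in 2 the two are level or no call can be made; in this step C1-C2 is the further along. Eight of ten or more of the steps of this step's class keep within 14 points of its median; allow for as much on a next step of the class; less far the more downhill that next step is. At the more reliable ωB97M-V/def2-TZVP the median reaction energy for the sulfoxide syn elimination would be about +10 kcal/mol in place of +1.4 kcal/mol.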